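`CO[C:3]1=[CH:2][CH:4]=[CH:6]C1.C[N:9]=[O:5]`

The methoxy group stands on C3, one end of the diene in `CO[C:3]1=[CH:2][CH:4]=[CH:6]C1`, and its oxygen is the sole heteroatom of this molecule. The other end of the diene, C6, carries a hydrogen. An unlabelled methylene group is bonded to both C3 and C6, so this single carbon closes a five-membered ring of carbon atoms and links the two diene ends directly. Between those ends lie C2 and C4, each bearing one hydrogen. As drawn, C3 is double-bonded to C2, C4 is double-bonded to C6, and C2 and C4 are joined by a single bond. The partner is nitrosomethane, `C[N:9]=[O:5]`: a methyl group stands on N9, a double bond joins N9 to O5, and O5 carries no other group.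

The whole change is `CO[C:3]1=[CH:2][CH:4]=[CH:6]C1.C[N:9]=[O:5]>>CO[C@:3]12C[C@H:6]([CH:4]=[CH:2]1)[N:9](C)[O:5]2`. In this one step two bonds form, C6-N9 and C3-O5, so the nitrogen end of the partner joins the hydrogen-bearing diene end and the oxygen end joins the methoxy-bearing one. C4-C2 rises to a double bond, while C6-C4, C2-C3 and N9-O5 each drop to a single bond. At the transition state, on the exo path, the reacting atoms form a ring of six atoms.

The product `CO[C@@:3]12[CH:2]=[CH:4][C@@H:6](C1)[N:9](C)[O:5]2` is bicyclic. C3 and C6 are its bridgeheads, connected through three bridges: the methylene group, the two carbons C2 and C4, and the two heteroatoms O5 and N9. The methoxy group stays on C3, which now carries two oxygens, the methylene group and C2, and no hydrogen. C6 keeps its hydrogen. The methyl group stays on N9, which is bonded to C6 and O5.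

54 reactions that we have computed ourselves make up a card of this reaction's class: each, as drawn, a hetero-Diels-Alder reaction of a diene with a heterodienophile, each with a path that joins its two ends; all of them are computed here along the path that takes the exo approach, form pairings other than those of a cyclopentadiene, a furan, butadiene or a 1-substituted open-chain diene with an aliphatic aldehyde, and have 7 to 10 non-hydrogen atoms in all. Energies are electronic energies at ωB97M-V/def2-TZVP//B3LYP-D3(BJ)/def2-SVP in the gas phase; a barrier counts from the separated molecules. Eight of ten barriers of the card lie between 19.9 kcal/mol and 29.4 kcal/mol; the median is 22.3 kcal/mol. With each member left out in turn, the median of the others misses its barrier by 2.8 kcal/mol on the mean and comes within two kcal/mol for 52% of them. This reaction's own estimate, made without it, is 22.3 kcal/mol. Computed for this reaction itself, the barrier is 18.4 kcal/mol. That lies under the lower end of the span of the card's middle eight tenths. The estimate missed by 3.9 kcal/mol, too high; that is larger than the card's mean error of 2.8 kcal/mol. At the saddle point, C6-N9: between 1.74 Å and 2.08 Å in eight of ten of the card's reactions, 1.95 Å by the card's estimate, 1.85 Å in the calculation; C3-O5: between 2.00 Å and 2.30 Å in eight of ten of the card's reactions, 2.19 Å by the card's estimate, 2.34 Å in the calculation. By how far its bonds have changed, this is a central transition state.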